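In `C[C:6]1(C)[O:7][CH:1]=[C:3]1CC#N>>C[C:6](C)=[C:3](CC#N)[CH:1]=[O:7]`, you have one bond that must break, O7-C6, and no pair of atoms that were apart comes to be joined. Read the left side with me. What is the ring? C6, O7, C1 and C3 close a four-membered ring, with C1 and C3 doubly bonded to each other. C6 carries two methyl groups, C3 carries the side chain with the cyano group, and C1 carries one hydrogen. Now the right side. What has become of those atoms? The ring is gone: O7 hangs on C1 alone, and C6 hangs on C3 alone. As drawn, C1-C3 drops to a single bond, O7-C1 rises to a double bond, and C3-C6 rises to a double bond. The step drawn here, read from left to right, is a four-electron ring opening of a 2H-oxete.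

You can read all of that from the drawing, but the drawing gives you no energy. The saddle point and the minima on both sides were optimised at B3LYP-D3(BJ)/def2-SVP, the geometry's own level. Two other levels, PBE0-D3(BJ)/def2-SVP and PBE0-D3(BJ)/def2-TZVP, are single points on those same geometries. What does each of them do to the barrier? How high is the barrier at each? And what becomes of the reaction energy? The setting, unless another is named: electronic energy, B3LYP-D3(BJ)/def2-SVP, the gas phase, with a barrier measured from the reactant at its lowest located minimum.

Begin with the level that keeps the basis set and swaps the functional. In the calculation, set against B3LYP-D3(BJ)/def2-SVP, PBE0-D3(BJ)/def2-SVP//B3LYP-D3(BJ)/def2-SVP raises the barrier, counted from the reactant at its lowest located minimum, by 4.0 kcal/mol; both barriers are in electronic energy in the gas phase. The next level has another basis set as well. Here, set against B3LYP-D3(BJ)/def2-SVP, PBE0-D3(BJ)/def2-TZVP//B3LYP-D3(BJ)/def2-SVP raises the barrier, counted from the reactant at its lowest located minimum, by 2.5 kcal/mol; both barriers are in electronic energy in the gas phase.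

What, then, are the barriers themselves, taken in that same order of levels? Level after level on the same structures (the saddle point and the minima on both sides, from B3LYP-D3(BJ)/def2-SVP), the barrier in electronic energy above the reactant at its lowest located minimum in the gas phase reads 25.0 kcal/mol at B3LYP-D3(BJ)/def2-SVP, 29.0 kcal/mol at PBE0-D3(BJ)/def2-SVP and 27.5 kcal/mol at PBE0-D3(BJ)/def2-TZVP.

Now turn from the saddle point to the two ends of the path, reactant and product. Which sign do you read, and what size, at each level? Between the two ends you have a reaction energy of -25.3 kcal/mol at B3LYP-D3(BJ)/def2-SVP in the gas phase, in electronic energy, between the reactant and the product, each at its lowest located minimum. Next comes a reaction energy of -21.0 kcal/mol at PBE0-D3(BJ)/def2-SVP//B3LYP-D3(BJ)/def2-SVP in the gas phase, in electronic energy, between the reactant and the product, each at its lowest located minimum. And you close with a reaction energy of -21.5 kcal/mol at PBE0-D3(BJ)/def2-TZVP//B3LYP-D3(BJ)/def2-SVP in the gas phase, in electronic energy, between the reactant and the product, each at its lowest located minimum.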